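What is drawn: `COc1cc(/[CH:6]=[CH:1]/C(c2sc3c(n2)cccc3)=O)ccc1.[CH:2]1=[CH:5][CH:8]=[CH:9]C1>>c1(cccc(c1)[C@H:6]1[C@H:1](C(=O)c2nc3c(s2)cccc3)[C@H:9]2[CH:8]=[CH:5][C@@H:2]1C2)OC`. In the substrate, C6 and C1 are joined by a double bond. C6 carries the methoxyphenyl ring, and C1 carries the ketone, whose carbonyl carbon is bonded to a fused ring system holding nitrogen and sulfur. The cyclopentadiene is a five-membered ring with double bonds at C2-C5 and C8-C9, a single bond at C5-C8, and a methylene linking C2 and C9. In the product, C6-C2 and C1-C9 are new bonds and the methylene bridges C2 and C9. Two bonds form. C6-C1, C2-C5 and C8-C9 each drop to a single bond, and C5-C8 turns into a double bond.

In kind, the step is a Diels-Alder reaction.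

The forecaster was given the drawings, the bonds that change, the method and the questions, and no number. The forecaster expected the new bonds to form at unequal rates. The forecaster reasoned that the acyl group would polarise the alkene and that the electron-poor ring on the carbonyl would reinforce this. It reasoned that C6 would be the electrophilic end, so electron flow from the cyclopentadiene should advance C6-C2 ahead of C1-C9. The forecaster argued that the methoxyphenyl group should moderate that asymmetry because its conjugation with the alkene would be partly given up. The forecaster expected a clearly asynchronous transition state with C6-C2 the shorter bond and C1-C9 the longer one.

For the barrier, the forecaster reasoned that the two flat partners would stack and attract each other, and that part of this attraction would be lost at the transition state. That loss should push the barrier up. The forecaster reasoned that the locked shape of the cyclopentadiene would make it very reactive and that the ketone should help further. It argued that the aryl group on C6 would cost conjugation and that no Lewis acid would be there to help.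

The origin of both energies and geometries is a neural network potential, OrbMol v2. The potential mimics ωB97M-V with def2-TZVPD. A small network trained on like steps at the potential's target DFT level corrected geometries and energies alike. Gas-phase electronic energy is meant, measured from the complex of both partners.

The computation returns a barrier of 20.8 kcal/mol. The blind guess of 19.0 kcal/mol for the barrier lies 1.8 kcal/mol under the calculated value. The barrier counts from one conformer and arrangement of the partners, and a lower one is not ruled out.

For the step as a whole, next comes an energy of reaction of -17.5 kcal/mol from the first minimum to the last. The two new bonds in the product show C6-C2 of length 1.57 Å at the product end and a C1-C9 distance of 1.58 Å at the path's product end.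

Now the saddle point. Bond orders (Wiberg) and charges stem from GFN2-xTB. The two new bonds stand at a C6-C2 bond order of 0.36 at the transition state and a C1-C9 bond order of 0.27. The alkene of the substrate has a C6-C1 bond order of 1.39. Around the cyclopentadiene ring the computed structure has a C2-C5 bond order of 1.43, a C5-C8 bond order of 1.40 and a C8-C9 bond order of 1.48.

Then the lengths in that same structure, which has C6-C2 of length 2.12 Å at the saddle. The forecast of 2.08 Å for C6-C2 is 0.04 Å shorter than the calculated value. The other new bond shows C1-C9 of length 2.27 Å at the transition state. The forecast of 2.50 Å for C1-C9 is 0.23 Å longer than the calculated value. The carbonyl group on the alkene lies away from the diene (exo), and the other approach is not told here.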